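Take the bonds that have to be made and broken, by their labels, and start from the drawing: `COc1ccc([C:5]#[CH:9])cc1.C1CO[BH:1]O1>>COc1ccc([C:5](=[CH2:9])[B:1]2OCCO2)cc1`. The step drawn here, read from left to right, is a hydroboration of an alkyne by a free monomeric borane, boron and hydrogen adding to one side over four centres. You have two bonds to make, C5-B1 and C9-H1, and one to break, B1-H1. Where do these atoms sit on the left? C5 and C9 are the two carbons of the alkyne, and you see C5-C9 drawn as a triple bond. C9 is the terminal carbon and carries one hydrogen of its own. C5 carries a benzene ring, and at the para position of that ring stands a methoxy group. What about the partner? B1 is the boron of a five-membered ring, made up of B1, two oxygens and a two-carbon bridge between those oxygens. Both oxygens are bonded to B1, and the third atom on B1 is H1. What do you find on the right? You find one molecule, an alkene, with C5-C9 drawn as a double bond. C5 now has three partners: the benzene ring, C9 and B1. Boron therefore stands on the carbon that bears the ring. H1 passes from B1 to C9, which becomes a methylene end with two hydrogens. By reaction energy is meant the difference between the separate, relaxed molecules of the two sides; both levels are run on one set of geometries, from B3LYP-D3(BJ)/def2-SVP; all energies are electronic energies in the gas phase. This step's reaction energy reads -44.5 kcal/mol at B3LYP/def2-SVP and -50.1 kcal/mol at B3LYP-D3(BJ)/def2-SVP, a shift of -5.6 kcal/mol. Within the class, over 155 counted steps, the shift has a median of -5.3 kcal/mol, eight of ten from -7.7 kcal/mol to -4.1 kcal/mol; this step is among those counted and lies inside that span. For a further step of this class, the estimate of the reaction energy at B3LYP-D3(BJ)/def2-SVP is the value at B3LYP/def2-SVP less 5.3 kcal/mol, give or take 2.4 kcal/mol, that span's farthest reach from its median; the margin is on the shift between the two levels alone, not on how accurate either level is. Worked on this step, -44.5 kcal/mol less 5.3 kcal/mol makes -49.8 kcal/mol; at B3LYP-D3(BJ)/def2-SVP the calculation gives -50.1 kcal/mol; the difference, 0.3 kcal/mol, is inside the margin; without the median shift the two values lie 5.6 kcal/mol apart.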